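For the step `FC(F)(F)[C:2]#[N+:1][O-:6].C/[CH:7]=[CH:5]\c1ccncc1>>C[C@@H:7]1[O:6][N:1]=[C:2](C(F)(F)F)[C@@H:5]1c1ccncc1`, where partner A is `[O-:6][N+:1]#[C:2]C(F)(F)F`, which bears N1, C2 and O6, and partner B is `C/[CH:7]=[CH:5]\c1ccncc1`, which bears C5 and C7, which bonds change, how far have they come at the saddle point, and how high is the barrier?

Partner A has the HOMO of partner A at -8.3 eV at B3LYP-D3(BJ)/def2-SVP and the LUMO of partner A at -0.9 eV at B3LYP-D3(BJ)/def2-SVP. Partner B has the HOMO of partner B at -6.7 eV at B3LYP-D3(BJ)/def2-SVP and the LUMO of partner B at -1.4 eV at B3LYP-D3(BJ)/def2-SVP. Which filled orbital faces which empty one across the narrower gap? The gap from the HOMO of partner B to the LUMO of partner A at B3LYP-D3(BJ)/def2-SVP, 5.8 eV, is smaller than the gap from the HOMO of partner A to the LUMO of partner B at B3LYP-D3(BJ)/def2-SVP, 7.0 eV.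

As drawn, from left to right, this step is a 1,3-dipolar cycloaddition of a nitrile oxide to an alkene.

Now the structures. In partner A, N1 is triply bonded to C2 and singly bonded to O6; N1 bears the positive formal charge and O6 the negative one. C2 also carries the trifluoromethyl group. In partner B, a double bond joins C5 and C7; C5 carries the pyridine ring and C7 a methyl group. Two bonds form, C2-C5 and O6-C7, and these close a five-membered ring of C7, O6, N1, C2 and C5. C5-C7 drops to a single bond. The product shows N1 doubly bonded to C2 and singly bonded to O6, and neither formal charge remains.

How long are the new contacts at the saddle point? The optimised structure has lengths of 2.21 Å for C2-C5 and 2.41 Å for O6-C7 at the transition state. The finished ring has a C2-C5 distance of 1.51 Å at the product end of the path and an O6-C7 distance of 1.46 Å.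

How far has each bond changed? By bond order is meant the Wiberg bond order in the IAO basis, by charge the IAO charge, at B3LYP-D3(BJ)/def2-SVP. In these terms, the bond order of C2-C5 at the transition state, 0.28, is larger than that of O6-C7, 0.20. On average the two forming bonds stand at 25% of their change in bond order at the transition state, and the saddle point is early. What of the bonds that the partners bring with them? The saddle point holds a C2-N1 bond order of 2.08 at the transition state, a C5-C7 bond order of 1.58 and an O6-N1 bond order of 1.45. Does the path pass through any intermediate between the two ends? In the calculation, the path runs in one stage.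

What do the carbon atoms of the new bonds carry? For C2 the calculation has -0.08 e on C2 at the reactant end of the path beside -0.04 e on C2 at the transition state.

How high is the step? What follows is electronic energy at B3LYP-D3(BJ)/def2-TZVP on geometries from B3LYP-D3(BJ)/def2-SVP in the gas phase, with each barrier counted from the complex of the two partners, wherever nothing else is named. The calculation arrives at a barrier that comes to 15.1 kcal/mol above the complex of the two partners, in electronic energy at B3LYP-D3(BJ)/def2-TZVP//B3LYP-D3(BJ)/def2-SVP in the gas phase.

What does it cost to bend each partner into its shape at the saddle point, and what comes back from their contact? Here the 18.5 kcal/mol of electronic energy to distort partner A, the 4.5 kcal/mol of electronic energy to distort partner B and the electronic interaction energy of -16.6 kcal/mol between them add up to the barrier of 6.4 kcal/mol in electronic energy above the separated molecules at B3LYP-D3(BJ)/def2-SVP in the gas phase.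

Where does the step end? The ring closes with a reaction energy that comes to -39.1 kcal/mol between the minima at the two ends of the path, in electronic energy at B3LYP-D3(BJ)/def2-TZVP//B3LYP-D3(BJ)/def2-SVP in the gas phase. This step's reaction energy is better taken from ωB97M-V/def2-TZVP, which on the same geometries gives -51.0 kcal/mol. ωB97M-V/def2-TZVP also gives this step a barrier of 17.1 kcal/mol above the complex of the two partners, though it may overshoot there.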